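`CC(=O)[N-:5][N+:4](C)=[CH2:2].COC(=O)O[CH:6]=[CH2:7]>>COC(=O)O[C@H:6]1[CH2:2][N:4](C)[N:5](C(C)=O)[CH2:7]1`

`CC(=O)[N-:5][N+:4](C)=[CH2:2].C1CC1[CH:6]=[CH2:7]>>CC(=O)[N:5]1[N:4](C)[CH2:2][C@@H:6](C2CC2)[CH2:7]1`

Each of the two reactions drawn here, read from left to right, is a 1,3-dipolar cycloaddition of an azomethine imine to an alkene.

One thing differs between the two drawings: the group on C6. The methoxycarbonyloxy member has a methoxycarbonyloxy group there, joined to C6 through an oxygen atom; the cyclopropyl member has a three-membered carbon ring, joined through one ring carbon. C6 is itself a reacting atom: the varied group stands directly on an atom that picks up a new bond. The rest of the alkene is the same in both: C6 is double-bonded to C7, a bare methylene end. The other molecule is identical in the two reactions: C2 is a methylene end double-bonded to N4, which carries a methyl group and the formal positive charge, and N4 is joined to N5, which carries an acetyl group and the formal negative charge. Two bonds form, C2-C6 and N5-C7, and none is drawn as breaking. C2-N4 drops to a single bond, and C6-C7 drops to a single bond. Each product is a neutral saturated five-membered ring running C2, N4, N5, C7, C6, with the two nitrogens adjacent. N4 keeps its methyl group, N5 its acetyl group, and C6 its varied group, now on a ring carbon flanked by C2 and C7.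

Two barriers that lie 1.0 kcal/mol or less apart count as too close to call; the zero of both barriers is the separated molecules; both kinds of energy are computed on one set of geometries, optimised at B3LYP-D3(BJ)/def2-SVP, with the harmonic frequencies from there; the numbers compared are barriers at B3LYP-D3(BJ)/def2-SVP in the gas phase; 298.15 K and 1 atm, ideal gas, are the conditions of the free energies; two freely moving molecules have become one body at the saddle point, which trades translation and rotation for vibration, and the free energy counts this trade where the electronic energy does not. The members are compared by their endo transition states, and the exo ones are left out.

The methoxycarbonyloxy member's barrier stands at 5.9 kcal/mol and the cyclopropyl member's at 8.0 kcal/mol in electronic energy; the gap is 2.1 kcal/mol, and the lower barrier is the methoxycarbonyloxy member's.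

In free energy the calculation gives 20.6 kcal/mol for the methoxycarbonyloxy member and 22.3 kcal/mol for the cyclopropyl member; between the two lies a gap of 1.7 kcal/mol, the methoxycarbonyloxy member being the lower.

The change from electronic energy to free energy moves the methoxycarbonyloxy member's barrier by +14.7 kcal/mol and the cyclopropyl member's by +14.3 kcal/mol; with its sign, as the cyclopropyl member's barrier less the methoxycarbonyloxy member's, the gap reads +2.1 kcal/mol and then +1.7 kcal/mol: a move of 0.4 kcal/mol.

For the 66 pairs counted in this class, which 96 reactions make up, by size, the median move is 15.1 kcal/mol for a barrier and 0.5 kcal/mol for a gap, and eight gaps of ten move by 1.0 kcal/mol or less; counted over the 42 pairs whose gap is called in electronic energy: the same order in free energy in 38, the other order in none, too close to call in 4; this pair is one of those counted.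

Where a further pair of the class comes in, take the gap in electronic energy as the estimate of the gap in free energy, usually to within 1.0 kcal/mol; against a gap's 0.5 kcal/mol, a barrier's own median move is 15.1 kcal/mol: twice as much or more; what is counted is what the change of the kind of energy does to a pair's gap, not the error of the harmonic treatment.

Here the gap moves by 0.4 kcal/mol, which is within the allowance of 1.0 kcal/mol; the pair's order holds: the methoxycarbonyloxy member has the lower barrier in electronic energy and in free energy.

How often such an estimate holds was counted on some computed cases of the class; for further cases it may hold less often.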